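Question: which bonds have to be made and broken in `C[C:9](Cl)=[C:6]=O.C1C[CH:2]=[CH:7]O1>>C[C@@:9]1(Cl)[C:6](=O)[C@H:7]2OCC[C@@H:2]12`, and how far, and which way, does the computed barrier of this step shift?

As drawn, from left to right, this step is a [2+2] cycloaddition of a ketene with an alkene to a cyclobutanone.

Two bonds form, C9-C2 and C6-C7. C9-C6 drops to a single bond, and C7-C2 drops to a single bond; no bond breaks outright. In the ketene, C9 carries a methyl group and a chlorine atom, and C6 is the central carbon, double-bonded to C9 and to oxygen. The other molecule is a five-membered cyclic enol ether whose ring holds one oxygen and two methylene groups. Its double bond joins C7, which bears the ring oxygen, to C2, which bears one of the methylene groups, and each of these two carbons carries one hydrogen. In the product, C6 is a ketone carbon bonded to C9 and C7, and the four-membered ring of C9, C6, C7 and C2 shares the carbons C7 and C2 with the five-membered ring. C9, C7 and C2 are stereocentres as drawn.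

A solvent model enters by single points alone, on the geometries optimised in the gas phase; the level is B3LYP-D3(BJ)/def2-SVP throughout, and the kind of energy is electronic; each barrier stands above the separated molecules. From the gas phase to a conductor-like polarizable continuum model of acetonitrile this step's barrier goes from 20.1 kcal/mol to 14.9 kcal/mol, a shift of -5.2 kcal/mol with the change of medium. Taking the 72 counted steps of the class together, this change of medium moves the barrier by -3.5 kcal/mol in the median; -5.8 kcal/mol to -1.8 kcal/mol covers eight of ten steps; this step is one of the counted; it lies within that span. Turning to a further step of this class, the class's rule gives that step's barrier in the conductor-like model of acetonitrile as the one in the gas phase less 3.5 kcal/mol, in most cases within 2.3 kcal/mol, the span's greatest distance from the median; no error of a continuum model is in that margin, only the spread of the shift; with 2.3 kcal/mol of margin on 3.5 kcal/mol, eight cases of ten share the sign of the shift, while its size runs from -5.8 kcal/mol to -1.8 kcal/mol. For the step at hand, 20.1 kcal/mol less 3.5 kcal/mol gives 16.6 kcal/mol, and the calculation in the conductor-like model of acetonitrile has 14.9 kcal/mol; the two lie 1.7 kcal/mol apart, inside the margin; without the 3.5 kcal/mol of the rule the gap is 5.2 kcal/mol.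

How often such an estimate holds was counted on some computed cases of the class; for further cases it may hold less often.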